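Look at this step with me: `C/C(N)=[C:2](O)/[C:7](=[CH:9]\C)[NH2:5]>>C/C(N)=[C:2](\O)[CH:9](C)[C-:7]=[NH2+:5]`.

The forecaster's first thought on seeing it was that a carbon group would hop from one alkene carbon to its neighbour. Now read the drawing for yourself. C2 carries the hydroxyl group and stands on C7 to the left of the arrow, and to the right it stands on C9. So C2-C9 forms and C2-C7 breaks. C7-C9 drops to a single bond, and C7-N5 rises to a double bond. What is left at C7? It has two neighbours, C9 and N5, and it is drawn with a negative charge beside a positive charge on N5.

How would somebody go on from there, with no computer at hand? The forecaster reasoned that a group shifting onto a carbene centre should do so easily. The forecaster concluded that the forward step should be uphill. It expected donation from the amino group on C7 to stabilise the product. The forecaster pictured the pi system of C2 bridging C7 and C9 during the shift, and it thought that this bridge would cost less than the shift of a plain alkyl group.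

How high should the barrier be? The forecaster reasoned that it would be the reaction energy itself plus a reverse barrier for the carbene to collapse back. And what should the saddle point look like? The forecaster argued that an endothermic step should give a late transition state resembling the product. It pictured C2 closer to C9, and it expected the bond to C7 to be already long. The forecaster guessed one value for the barrier and one length for each of the two bonds.

Now for the calculation, beginning with the energies. What follows is electronic energy at B3LYP-D3(BJ)/def2-SVP in the gas phase wherever nothing else is named, with each barrier counted from the minimum at the reactant end of the path. How much does the step cost overall? The calculation arrives at a 38.5 kcal/mol reaction energy in electronic energy between the minima at the two ends of the path at B3LYP-D3(BJ)/def2-SVP in the gas phase. And how high is the pass? One answer is a barrier of 63.3 kcal/mol in electronic energy above the minimum at the reactant end of the path at M06-2X/def2-TZVP//B3LYP-D3(BJ)/def2-SVP in the gas phase. A second is a barrier of 62.2 kcal/mol in electronic energy above the minimum at the reactant end of the path at ωB97M-V/def2-TZVP//B3LYP-D3(BJ)/def2-SVP in the gas phase. The third, the one to carry forward, is a barrier of 61.2 kcal/mol in electronic energy above the minimum at the reactant end of the path at B3LYP-D3(BJ)/def2-SVP in the gas phase. The blind forecast of 52.0 kcal/mol for the barrier in electronic energy above the minimum at the reactant end of the path at B3LYP-D3(BJ)/def2-SVP in the gas phase was 9.2 kcal/mol too low.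

Move on to the saddle point and see what the atoms do there. The optimised structure has a single imaginary frequency of 526i cm-1. What moves in that mode? C2-C9 makes up 98% of the stretching of the two forming and breaking bonds in the imaginary mode, and C2-C7 makes up 2% of the stretching of the two forming and breaking bonds in the imaginary mode.

Next, the lengths. For the new bond you have C2-C9 at 1.52 Å at the product end of the path and C2-C9 at 1.87 Å at the transition state. The forecast of 1.85 Å for C2-C9 was 0.02 Å too short, which counts as a hit. The bond that is to go starts from C2-C7 at 1.47 Å at the reactant end of the path and reaches C2-C7 at 1.56 Å at the transition state. The forecast of 2.05 Å for C2-C7 was 0.49 Å too long. Side by side, C2-C7 at the transition state, 1.56 Å, is shorter than C2-C9, 1.87 Å.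

How far has each bond come by this point? By bond order is meant the Wiberg bond order in the IAO basis, by charge the IAO charge. The two bonds at the centre of the shift show a bond order of 0.46 for C2-C9 at the transition state and a bond order of 0.82 for C2-C7. Beside them stand a bond order of 1.06 for C7-N5 and a bond order of 1.31 for C7-C9. Where does the charge sit? The calculation has 0.07 e on C7 at the reactant end of the path, then -0.21 e on C7 at the transition state. The neighbouring alkene carbon shows -0.22 e on C9 at the reactant end of the path, then -0.02 e on C9 at the transition state. The carbon on the move has 0.09 e on C2 at the reactant end of the path, then 0.16 e on C2 at the transition state.

Now the progress of the two main bonds. C2-C9 stands at 47% of its change in bond order, and C2-C7 stands at 23% of its change in bond order. Along the path C2-C9 changes before C2-C7. What of the path as a whole? The path runs in two stages through a single transition state, with no minimum between them. On average the two forming and breaking bonds stand at 35% of their change in bond order at the transition state. The blind forecast that the transition state would be late does not hold: the saddle point is early.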